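Look at what sits on the reacting atoms in `C[C@@:9]12C[C@@H]([N+](=O)[O-])[C@@H:7]([CH:8]=[N:1]1)[N:5]=[N:2]2>>C[C:9]1=[N:1][CH:8]=[CH:7][C@H]([N+](=O)[O-])C1.[N:5]#[N:2]`. C9 carries a methyl group and is bonded to N1 and N2. C7 carries one hydrogen and is bonded to N5 and C8. The nitro group stands on the saturated carbon next to C7, and a methylene joins that carbon to C9. So C9 and C7 are bridgeheads, linked by three bridges of two atoms each: N2 and N5, then N1 and C8, then the two saturated carbons.

As drawn, from left to right, this step is a retro-Diels-Alder loss of dinitrogen from the bicyclic adduct of an azine and an alkene.

C9-N2 and N5-C7 break, and N2 and N5 leave as `N#N`. C9-N1 rises to a double bond, C7-C8 rises to a double bond, and C8-N1 drops to a single bond. What stays behind is the ring `CC1=NC=C[C@H]([N+](=O)[O-])C1`.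

From these structures one would expect the azo bridge to leave easily. The forecaster reasoned that dinitrogen would be an exceptional fragment to release. It thought that the conjugated ring forming around C9 and C7 would help both breaking bonds at once. It expected the nitro group to have only a small effect on the barrier. The forecaster expected the bicyclic frame to give up energy as it opened, and it expected a downhill reaction from that and from the new dinitrogen.

How high is the climb, then? The level is ωB97M-V/def2-TZVP//B3LYP-D3(BJ)/def2-SVP in the gas phase and the energies are given in electronic energy, unless something else is named; a barrier is counted from the reactant at its lowest located minimum. The calculation finds a 9.7 kcal/mol barrier in electronic energy above the reactant at its lowest located minimum at ωB97M-V/def2-TZVP//B3LYP-D3(BJ)/def2-SVP in the gas phase. For that climb, the blind forecast of 22.0 kcal/mol for the barrier in electronic energy above the reactant at its lowest located minimum at ωB97M-V/def2-TZVP//B3LYP-D3(BJ)/def2-SVP in the gas phase lies 12.3 kcal/mol over the calculated value.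

How much does the figure move with the method? Keeping the structures of the saddle point and of the minima on both sides as B3LYP-D3(BJ)/def2-SVP gave them, the barrier in electronic energy above the reactant at its lowest located minimum in the gas phase is 5.9 kcal/mol at B3LYP-D3(BJ)/def2-SVP, 8.4 kcal/mol at M06-2X/def2-TZVP, 10.7 kcal/mol at ωB97X-D/def2-SVP and 9.7 kcal/mol at ωB97M-V/def2-TZVP. Two of those figures can also be read against the method that made the geometries. In electronic energy in the gas phase, the change from B3LYP-D3(BJ)/def2-SVP to M06-2X/def2-TZVP//B3LYP-D3(BJ)/def2-SVP raises the barrier, counted from the reactant at its lowest located minimum, by 2.5 kcal/mol. Beside it, in electronic energy in the gas phase, the change from B3LYP-D3(BJ)/def2-SVP to ωB97X-D/def2-SVP//B3LYP-D3(BJ)/def2-SVP raises the barrier, counted from the reactant at its lowest located minimum, by 4.8 kcal/mol.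

A solvent around the molecule is the last thing varied. Two continuum treatments of one solvent come up here, and going from the gas phase to a conductor-like polarizable continuum model of acetonitrile at B3LYP-D3(BJ)/def2-SVP, in electronic energy, raises the barrier, counted from the reactant at its lowest located minimum, by 1.6 kcal/mol, while going from the gas phase to the SMD (solvation model based on density) continuum model of acetonitrile at B3LYP-D3(BJ)/def2-SVP, in electronic energy, raises the barrier, counted from the reactant at its lowest located minimum, by 2.0 kcal/mol. The second solvent gets the same two treatments, and going from the gas phase to a conductor-like polarizable continuum model of toluene at B3LYP-D3(BJ)/def2-SVP, in electronic energy, moves the barrier, counted from the reactant at its lowest located minimum, by 0.9 kcal/mol, which counts as about the same, while going from the gas phase to the SMD (solvation model based on density) continuum model of toluene at B3LYP-D3(BJ)/def2-SVP, in electronic energy, moves the barrier, counted from the reactant at its lowest located minimum, by 0.9 kcal/mol, which counts as about the same.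

The step ends with a reaction energy in electronic energy between the minima at the two ends of the path at ωB97M-V/def2-TZVP//B3LYP-D3(BJ)/def2-SVP in the gas phase that comes to -38.2 kcal/mol. The path also carries a reaction energy in electronic energy between the minima at the two ends of the path at B3LYP-D3(BJ)/def2-SVP in the gas phase that comes to -36.3 kcal/mol. The calculation further reports a reaction energy in electronic energy between the separate, relaxed molecules of the two sides at ωB97M-V/def2-TZVP//B3LYP-D3(BJ)/def2-SVP in the gas phase that comes to -37.3 kcal/mol. The blind forecast of -45.0 kcal/mol for the reaction energy in electronic energy between the separate, relaxed molecules of the two sides at ωB97M-V/def2-TZVP//B3LYP-D3(BJ)/def2-SVP in the gas phase lies 7.7 kcal/mol under the calculated value.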